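A hydrazine group and two methyl groups sit on one carbon of the reactant, and that carbon is bonded to a carbon bearing a hydroxyl group, which in turn is bonded to an alkene carbon; the step as drawn is `C[C:4](=[CH2:5])[CH:6](O)[C:9](C)(NN)[CH3:8]>>C[C:4]([CH3:5])=[CH:6]O.C[C:9](NN)=[CH2:8]`. In this step a carbon-hydrogen bond forms, a carbon-carbon bond breaks, a carbon-hydrogen bond breaks, two carbon-carbon single bonds become double bonds and a carbon-carbon double bond becomes a single bond; the steps of its class, steps that start from one molecule, taken from two public data sets and computed anew, all share this pattern of bonds between the same elements. The class takes in which changing bonds share an atom and leaves out all else in a structure; in size the members go up to 10 non-hydrogen atoms. The reactant `[CH2:5]=[C:4](C)[CH:6](O)[C:9](C)([CH3:8])NN` is a single molecule that holds an alcohol, an alkene and a hydrazine group. C9 carries no hydrogen: it bears the hydrazine group, a methyl group, the methyl carbon C8, with H8 among its hydrogens, and C6. C6 bears the hydroxyl group and one hydrogen, and is bonded to C4. C4 bears a third methyl group and is double-bonded to C5, the methylene end of the alkene. H8 moves from C8 to C5: C8-H8 breaks and C5-H8 forms. C9-C6 breaks as well, and the one molecule becomes two. At the saddle point the reacting atoms form a ring of six atoms: C4, C5, H8, C8, C9 and C6. One product is the enol `C[C:4]([CH3:5])=[CH:6]O`: C4-C6 rises to a double bond, C5-C4 drops to a single bond, and C5 is now a methyl carbon. The other product is `[CH2:8]=[C:9](C)NN`: C9-C8 rises to a double bond, which places the hydrazine group on an alkene carbon and makes C8 a methylene end. Counted from the minimum at the reactant end of the path: electronic energies, gas phase, geometries from B3LYP-D3(BJ)/def2-SVP throughout. This step's barrier is 43.7 kcal/mol at B3LYP-D3(BJ)/def2-SVP and 55.1 kcal/mol at ωB97M-V/def2-TZVP: it moves by +11.4 kcal/mol. Its class, 50 steps computed alike, has a median of +6.9 kcal/mol for that change, with eight of ten from +5.2 kcal/mol to +10.1 kcal/mol: this step lies over the upper end of that span. For a next step of this class computed alike, add the class's median to its barrier at B3LYP-D3(BJ)/def2-SVP and allow 3.2 kcal/mol either way for the barrier at ωB97M-V/def2-TZVP: the sum lay that near in eight of ten or more of the steps counted. This step's own barriers, 43.7 kcal/mol at B3LYP-D3(BJ)/def2-SVP and 55.1 kcal/mol at ωB97M-V/def2-TZVP, differ by 11.4 kcal/mol; the sum with the median, 50.6 kcal/mol, is 4.5 kcal/mol off, outside the allowance. This step is itself among the 50 steps counted.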